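What did the forecaster have to go on, and what was missing? It saw the two drawn molecules, the bonds that change, the level and the medium. It saw no energy, no length and no bond order. The reaction is `[H]/N=[C:9]1/C[C:3]1(N=C)[OH:4].[CH2:6]=[CH2:5]>>[H]/N=[C:9](/C[C:3](N=C)=[O:4])[CH2:5][CH3:6]`, and partner A is `[H]/N=[C:9]1/C[C:3]1([OH:4])N=C`, which bears C3, O4, H4 and C9, and partner B is `[CH2:6]=[CH2:5]`, which bears C5 and C6.

The drawn structures already say what must happen. In partner A, C3 and C9 are joined in a ring of three carbon atoms, C3 carries the hydroxyl group with O4 and H4, and C9 carries an imine nitrogen outside the ring. O4-H4 breaks and C6-H4 forms. C5-C9 forms and C3-C9 breaks, so the small ring opens. C3-O4 rises to a double bond and C5-C6 drops to a single bond. The reacting atoms form a ring of six atoms at the transition state.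

How high did the forecaster think the climb would be? The forecaster reasoned that opening the ring and making a carbonyl group should give the step a strong pull toward the product. It reasoned that the imine at C9 could help the ring bond to loosen. The forecaster argued that the alkene has no polarising group, so that the new bonds would have to form with no help from charge. On the strength of that it expected a hard reaction. For the geometry, the forecaster pictured the hydrogen about midway in its transfer to C6. It expected the new carbon-carbon bond to be long still, since it thought that bonding to a plain alkene would trail the hydrogen transfer. As to the place of the transition state, the forecaster thought that the pull toward the product would shift it toward the reactants. It thought that the hard climb and the need to loosen the ring bond would shift it the other way, and it guessed central.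

What has to be known first? The geometry at the saddle point, starting with the hydrogen. The optimised structure has C6-H4 at 1.50 Å at the transition state, against C6-H4 at 1.10 Å at the product end of the path. The blind forecast of 1.40 Å for C6-H4 at the transition state was 0.10 Å too short, which counts as a hit. Where does the carbon-carbon contact stand? The same structure shows C5-C9 at 2.39 Å, and at the far end C5-C9 at 1.52 Å at the product end of the path. On this second distance, the blind forecast of 2.25 Å for C5-C9 at the transition state was 0.14 Å too short, which counts as a hit.

What of the two bonds that are given up? The calculation finds O4-H4 at 1.12 Å and C3-C9 at 2.07 Å.

Lengths alone leave open how far each bond has changed, and that needs a definition: the charges are IAO charges and the bond orders are of Wiberg's kind, in the IAO basis, at B3LYP-D3(BJ)/def2-SVP. By this count C6-H4 has made 30% of its change in bond order at the transition state, and C5-C9 has made 30% of its change in bond order. For the breaking pair, O4-H4 has made 34% of its change in bond order, while C3-C9 has made 66% of its change in bond order. Over the whole set, on average the four forming and breaking bonds stand at 40% of their change in bond order. As for the place of the saddle point on the path, the blind forecast that the transition state would be central holds: the transition state is central.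

The remaining question is the height, and a height needs a convention: barriers are counted from the complex of the two partners; unless something else is named they are given in electronic energy, in the gas phase, at ωB97M-V/def2-TZVP//B3LYP-D3(BJ)/def2-SVP. How does the path end? It closes with a reaction energy of -63.2 kcal/mol in electronic energy between the minima at the two ends of the path at ωB97M-V/def2-TZVP//B3LYP-D3(BJ)/def2-SVP in the gas phase. In between, the step has a barrier in electronic energy above the complex of the two partners at ωB97M-V/def2-TZVP//B3LYP-D3(BJ)/def2-SVP in the gas phase that comes to 44.7 kcal/mol. Concerning that height, the blind forecast of 45.0 kcal/mol for the barrier in electronic energy above the complex of the two partners at ωB97M-V/def2-TZVP//B3LYP-D3(BJ)/def2-SVP in the gas phase was 0.3 kcal/mol too high, which counts as a hit.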